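`[O:3]=[c:8]1[o:2][cH:7][cH:1][cH:4][cH:9]1`

A: Start with the ring of atoms in which the bonds change: O2, C7, C1, C4, C9 and C8, with O3 hanging on C8 outside it. The reactant is `O=c1cccco1`, with labels `[O:3]=[c:8]1[o:2][cH:7][cH:1][cH:4][cH:9]1`.

B: And the product?

A: `[O:3]=[C:8]=[CH:9]/[CH:4]=[CH:1]\[CH:7]=[O:2]`, an open chain. One bond of the ring is cut: C8-O2 breaks. Nothing new forms.

B: Then every other bond along the chain has to be redrawn.

A: Yes, reading the two drawings side by side. C8-C9 rises to a double bond. C4-C9 drops to a single bond. C1-C4 rises to a double bond. C7-C1 drops to a single bond. O2-C7 rises to a double bond, which makes C7 an aldehyde carbon. C8 ends up doubly bonded to both O3 and C9.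

B: What does the saddle point look like?

A: There the reacting atoms form a ring of six atoms. The whole step is `[O:3]=[c:8]1[o:2][cH:7][cH:1][cH:4][cH:9]1>>[O:3]=[C:8]=[CH:9]/[CH:4]=[CH:1]\[CH:7]=[O:2]`.

B: Where do the geometries come from?

A: The saddle point and the minima on both sides were optimised at B3LYP-D3(BJ)/def2-SVP in the gas phase. The other levels are single points on those structures.

B: Then my questions. How high is the barrier for opening the ring? How much does that number move when the level changes? What does the dispersion term do to it?

A: A convention before any energy: what follows is electronic energy at B3LYP-D3(BJ)/def2-SVP in the gas phase wherever nothing else is named, with each barrier counted from the minimum at the reactant end of the path.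

B: Begin with the dispersion term, then.

A: The calculation gives this answer: at B3LYP-D3(BJ)/def2-SVP, in electronic energy, the D3(BJ) dispersion term moves the barrier, counted from the minimum at the reactant end of the path, by 0.4 kcal/mol, which counts as about the same.

B: Next, the change of both functional and basis set.

A: According to the calculation, going from B3LYP-D3(BJ)/def2-SVP to M06-2X/def2-TZVP//B3LYP-D3(BJ)/def2-SVP, in electronic energy in the gas phase, lowers the barrier, counted from the minimum at the reactant end of the path, by 1.5 kcal/mol.

B: And the remaining level?

A: Here the calculation finds that going from B3LYP-D3(BJ)/def2-SVP to ωB97M-V/def2-TZVP//B3LYP-D3(BJ)/def2-SVP, in electronic energy in the gas phase, lowers the barrier, counted from the minimum at the reactant end of the path, by 2.4 kcal/mol.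

B: Now the barriers themselves, in the same order of levels.

A: In the calculation, keeping the structures of the saddle point and of the minima on both sides as B3LYP-D3(BJ)/def2-SVP gave them, the barrier in electronic energy above the minimum at the reactant end of the path in the gas phase is 39.2 kcal/mol at B3LYP-D3(BJ)/def2-SVP, 38.8 kcal/mol at B3LYP/def2-SVP, 37.8 kcal/mol at M06-2X/def2-TZVP and 36.8 kcal/mol at ωB97M-V/def2-TZVP.

B: And the open chain against the ring, where does it lie at the geometry's own level?

A: The calculation gives a reaction energy of 30.0 kcal/mol in electronic energy between the minima at the two ends of the path at B3LYP-D3(BJ)/def2-SVP in the gas phase.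

B: With the dispersion term taken out?

A: Then the calculation gives a reaction energy of 29.4 kcal/mol in electronic energy between the minima at the two ends of the path at B3LYP/def2-SVP//B3LYP-D3(BJ)/def2-SVP in the gas phase.

B: The two remaining levels?

A: One single-point series yields a reaction energy of 30.9 kcal/mol in electronic energy between the minima at the two ends of the path at M06-2X/def2-TZVP//B3LYP-D3(BJ)/def2-SVP in the gas phase.

B: And the other?

A: It yields a reaction energy of 30.5 kcal/mol in electronic energy between the minima at the two ends of the path at ωB97M-V/def2-TZVP//B3LYP-D3(BJ)/def2-SVP in the gas phase.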